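`CC(C)(C)O[C:7]1=[C:4](Cl)[C:3](=[O:2])[C:8](=[O:5])[O:6]1>>CC(C)(C)O[C:7]([C:4](Cl)=[C:3]=[O:2])=[O:6].[C-:8]#[O+:5]`

`CC(=O)c1ccc([C:7]2=[C:4](Cl)[C:3](=[O:2])[C:8](=[O:5])[O:6]2)cc1>>CC(=O)c1ccc([C:7]([C:4](Cl)=[C:3]=[O:2])=[O:6])cc1.[C-:8]#[O+:5]`

Each of the two reactions drawn here, read from left to right, is a loss of carbon monoxide from a furan-2,3-dione to an alpha-oxoketene.

The single change between the two structures is the group on C7. The tert-butoxy member carries a tert-butoxy group there, joined through its oxygen. The 4-acetylphenyl member carries a benzene ring there, joined directly through one ring carbon, with an acetyl group at the opposite ring position. Every other atom of the two reactants is the same.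

Each reactant is a five-membered ring of four carbons and one oxygen. Going round it, O6 is joined to C7, C7 is double-bonded to C4, C4 is joined to C3, C3 to C8, and C8 back to O6. C4 bears chlorine, and C3 and C8 are neighbouring carbonyl carbons, with O2 on C3 and O5 on C8.

In both members, two bonds break: O6-C8 and C8-C3. That opens the ring and releases C8 with O5 as carbon monoxide. In the remaining chain, O6-C7 rises to a double bond, C4-C7 drops to a single bond, and C3-C4 rises to a double bond; in the carbon monoxide, C8-O5 rises to a triple bond. The changed group stays on C7, an atom that is in neither breaking bond and stands next to O6, which loses its bond to C8.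

The second product is a ketene, with chlorine on C4 and O2 on C3. C7 ends as the carbonyl carbon of an ester in the tert-butoxy member and of a ketone in the 4-acetylphenyl member.

Either member's barrier starts from the reactant at its lowest located minimum; the geometries come from B3LYP-D3(BJ)/def2-SVP for both levels; which barrier is the lower is said only for gaps over 1.0 kcal/mol; every barrier below is an electronic energy in the gas phase.

At B3LYP-D3(BJ)/def2-SVP the calculation gives 21.5 kcal/mol for the tert-butoxy member and 35.0 kcal/mol for the 4-acetylphenyl member; between the two lies a gap of 13.5 kcal/mol, the tert-butoxy member being the lower.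

The tert-butoxy member's barrier stands at 20.9 kcal/mol and the 4-acetylphenyl member's at 32.6 kcal/mol at ωB97M-V/def2-TZVP, a gap of 11.7 kcal/mol with the tert-butoxy member as the lower.

The barriers move by -0.6 kcal/mol for the tert-butoxy member and by -2.4 kcal/mol for the 4-acetylphenyl member between B3LYP-D3(BJ)/def2-SVP and ωB97M-V/def2-TZVP; the gap, the 4-acetylphenyl member's barrier less the tert-butoxy member's, goes from +13.5 kcal/mol to +11.7 kcal/mol: a move of 1.8 kcal/mol.

Across 345 counted pairs of 238 reactions in this class, by size, the median move is 0.7 kcal/mol for a barrier and 0.5 kcal/mol for a gap, and eight gaps of ten move by 1.9 kcal/mol or less; among the 196 pairs with a called gap at B3LYP-D3(BJ)/def2-SVP the order is the same at ωB97M-V/def2-TZVP for 171, the other way round for 2 and too close to call for 23; this pair is among those counted.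

As for a further pair of this class, the gap at B3LYP-D3(BJ)/def2-SVP stands for the gap at ωB97M-V/def2-TZVP, give or take 1.9 kcal/mol in eight cases of ten; a barrier by itself moves by 0.7 kcal/mol in the median, more than a gap (0.5 kcal/mol) but less than twice as far; what is counted is what the change of level does to a pair's gap, not the error of either level.

This pair's own move of the gap, 1.8 kcal/mol, lies within the 1.9 kcal/mol that covers eight cases of ten; the tert-butoxy member has the lower barrier at B3LYP-D3(BJ)/def2-SVP and at ωB97M-V/def2-TZVP alike: the order holds.

How often such an estimate holds was counted on some computed cases of the class; for further cases it may hold less often.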